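`[H]/N=[C:8](\C)[NH:5][CH:1]=O`

The bonds to be made and broken here run between the named atoms C8, H1, C1 and N5 in `[H]/N=[C:8](\C)[NH:5][CH:1]=O>>[H]/N=[CH:8]\C.O=[C:1]=[NH:5]`. The steps of its class are taken from two public data sets and computed anew: those in which the same pattern of bonds between the same elements forms, breaks and changes in order.

What is the reactant? It is a single open-chain molecule with no formal charge on any atom. C8 carries a methyl group, a double bond to an imine nitrogen that bears one hydrogen, and a single bond to N5. N5 bears one hydrogen of its own and links C8 to C1. C1 is a formyl carbon, with a double bond to oxygen, a single bond to N5, and H1 as its hydrogen. The molecule is therefore an amidine with a formyl group on N5.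

Which bonds change? C8-H1 forms. C1-H1 breaks, and C8-N5 breaks. N5-C1 rises to a double bond. H1 thus leaves C1 for C8, and the one molecule comes apart into two.

What stays as drawn? The methyl group on C8, the imine nitrogen with its hydrogen, the hydrogen on N5 and the oxygen on C1 all keep their places.

What is new in the products? C8 now bears the former H1 where N5 stood, giving the imine of acetaldehyde. C1 now bears no hydrogen and has double bonds to oxygen and to N5, giving isocyanic acid.

What shape do the reacting atoms take on the way? At the saddle point C8, N5, C1 and H1 form a ring of four atoms.

Electronic energies in the gas phase, barriers from the minimum at the reactant end of the path; both levels on geometries from B3LYP-D3(BJ)/def2-SVP.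

At B3LYP/def2-SVP this step's barrier is 86.0 kcal/mol, at B3LYP-D3(BJ)/def2-SVP 85.8 kcal/mol: a move by -0.2 kcal/mol. For that change the class's median is -0.3 kcal/mol over 86 steps computed alike; eight of ten lie between -0.7 kcal/mol and +0.2 kcal/mol; this step lies inside that span. A small median move, -0.3 kcal/mol: what counts on a next step of this class computed alike is the allowance, 0.5 kcal/mol around the barrier at B3LYP/def2-SVP with the median added: it held in eight of ten or more of these steps. For this step the sum is 85.7 kcal/mol and the barrier at B3LYP-D3(BJ)/def2-SVP 85.8 kcal/mol: 0.1 kcal/mol apart, within the allowance; taken as it is, the barrier at B3LYP/def2-SVP misses that at B3LYP-D3(BJ)/def2-SVP by 0.2 kcal/mol; this step is one of the 86 steps counted.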